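Beside the metal sit the groups I read first, and here is the whole step: `[RhH2+:5]<-1(<-[CH:4](=[CH2:6]1)CN([C@@H]1CCc2c1cccc2)C1c2ccccc2C(C=1)=O)(<-[P:2](C)(C)C)(<-[P:3](C)(C)C)<-[OH]C>>[RhH+:5]([C@@H:4]([CH3:6])CN([C@@H]1CCc2ccccc21)C1=CC(=O)c2c1cccc2)(<-[OH]C)(<-[P:2](C)(C)C)<-[P:3](C)(C)C` At the start Rh5 carries two trimethylphosphine ligands and methanol. Also on Rh5 are H5, a second hydride and the alkene C4-C6, held side-on. From C4 a methylene group runs out to a tertiary nitrogen. That nitrogen carries an indane, a benzene ring fused to a five-membered ring, joined through a ring carbon with a drawn stereocentre. Its other partner is an indenone, a benzene ring fused to a five-membered ring that holds a ketone and a ring alkene. This far side stays away from the metal in the drawing, and the action sits at the other end of the methylene group.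

What happens here is a hydride shift from a cationic rhodium dihydride to the end carbon of a bound alkene. In the final drawing C6 has become a methyl group, C4 sits on Rh5 by a single bond, and the second hydride, both phosphines and methanol stay on the metal. C6-H5 forms, and Rh5-H5 and Rh5-C6 pass into an agostic contact. A neural network potential named OrbMol v2 produced both energies and geometries.

The drawing leaves some questions open. How does the alkene face H5 before the shift? At the start the alkene is already lined up with the bond from Rh5 to H5. What becomes of H5 and C6 after it? At the end H5 and C6 are held by Rh5 in an agostic contact that is not drawn. How far has H5 travelled at the transition state? At the saddle point Rh5-H5 measures 1.61 Å; it is 1.57 Å at the start and 1.84 Å at the end. Does the metal let go of C6 along the way? At the start Rh5-C6 is 2.28 Å, at the transition state 2.23 Å, at the end 2.31 Å. And the new bond? At the end C6-H5 stands at 1.18 Å. The saddle-point length of C6-H5 is left out, as the method fixes it less well. C4-C6 passes from 1.37 Å at the start to 1.41 Å in the transition structure and to 1.50 Å at the end. At the start the angle C4-Rh5-H5 is about 100°, at the transition state about 85°, at the end 70°. The other groups on the metal move as well. At the start Rh5-P2 is 2.27 Å, at the transition state 2.31 Å, at the end 2.37 Å. Rh5-P3 is 2.34 Å at the transition state, against 2.41 Å at the start and 2.24 Å at the end. Rh5-C4 is 2.16 Å at the saddle and 2.06 Å at the end.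

Now for the energies. OrbMol v2 approximates ωB97M-V/def2-TZVPD, and a small network taught at this level on like steps corrected the electronic energies. The system carries one positive charge in all, with no counterion. Gas-phase electronic energy is meant, measured from the first minimum. The step takes a climb of 3.0 kcal/mol to the saddle point. One initial conformer stands behind the barrier. One arrangement of the ligands was computed. Counted from the start, the final form is 3.3 kcal/mol lower. The profile also carries a return barrier of 6.3 kcal/mol. Zero-point energy is not part of the electronic energies, while a hydrogen moves in this step.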